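`CN(C)C(=O)C1CC[C:5](=[O+:4][O-:6])[CH2:8]C1`

A: The drawn molecule has a six-membered carbon ring that bears a dimethylamide group. On that ring C5 carries O4, with a formal plus charge, and O4 carries O6, with a formal minus charge. Next to C5 stands C8, and H8 sits on it. The step as drawn is `CN(C)C(=O)C1CC[C:5](=[O+:4][O-:6])[CH2:8]C1>>CN(C)C(=O)[C@H]1CC[C:5]([O:4][OH:6])=[CH:8]C1`.

B: Which bonds change?

A: H8-O6 forms and H8-C8 breaks. C5-O4 drops to a single bond, and C8-C5 rises to a double bond. The step drawn here, read from left to right, is a 1,4-shift of a hydrogen from the syn alkyl group of a carbonyl oxide to its end oxygen.

B: How high is the saddle point for that hydrogen, and which number do we call the barrier? Does the answer depend on the kind of energy? And on where the count starts?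

A: Take the plain figure as the reference. Unless something else is named, an energy here is an electronic energy at ωB97M-V/def2-TZVP on geometries from B3LYP-D3(BJ)/def2-SVP in the gas phase and a barrier is counted from the reactant at its lowest located minimum. On that footing the calculation finds a 14.4 kcal/mol barrier at ωB97M-V/def2-TZVP//B3LYP-D3(BJ)/def2-SVP in the gas phase, in electronic energy, above the reactant at its lowest located minimum.

B: What comes with the vibrations?

A: Zero-point energy is the vibrational energy that a molecule keeps even in its lowest state. With that term included, the climb comes out as an 11.7 kcal/mol barrier at ωB97M-V/def2-TZVP//B3LYP-D3(BJ)/def2-SVP in the gas phase, in electronic energy with zero-point energy, above the reactant at its lowest located minimum.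

B: And the enthalpy?

A: Enthalpy brings an 11.4 kcal/mol barrier at ωB97M-V/def2-TZVP//B3LYP-D3(BJ)/def2-SVP in the gas phase, in enthalpy, above the reactant at its lowest located minimum.

B: Free energy?

A: The harmonic treatment yields a 12.3 kcal/mol barrier at ωB97M-V/def2-TZVP//B3LYP-D3(BJ)/def2-SVP in the gas phase, in free energy (harmonic, 1 atm), above the reactant at its lowest located minimum. With the low modes handled after Grimme, the calculation has a 12.1 kcal/mol barrier at ωB97M-V/def2-TZVP//B3LYP-D3(BJ)/def2-SVP in the gas phase, in free energy (low modes after Grimme, 1 atm), above the reactant at its lowest located minimum.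

B: What happens on a change of standard state?

A: The harmonic figure becomes a 12.3 kcal/mol barrier at ωB97M-V/def2-TZVP//B3LYP-D3(BJ)/def2-SVP in the gas phase, in free energy (harmonic, 1 M), above the reactant at its lowest located minimum. The Grimme figure becomes a 12.1 kcal/mol barrier at ωB97M-V/def2-TZVP//B3LYP-D3(BJ)/def2-SVP in the gas phase, in free energy (low modes after Grimme, 1 M), above the reactant at its lowest located minimum.

B: From where else can the count start?

A: The path has its own minimum at the reactant end, and the climb from there is a 14.4 kcal/mol barrier at ωB97M-V/def2-TZVP//B3LYP-D3(BJ)/def2-SVP in the gas phase, in electronic energy, above the minimum at the reactant end of the path.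

B: Where does the step lead?

A: The step has a reaction energy of -20.9 kcal/mol at ωB97M-V/def2-TZVP//B3LYP-D3(BJ)/def2-SVP in the gas phase, in electronic energy, between the minima at the two ends of the path. The geometry level shows a reaction energy of -18.5 kcal/mol at B3LYP-D3(BJ)/def2-SVP in the gas phase, in electronic energy, between the minima at the two ends of the path.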